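A: The bonds to break stand in the drawing `COc1ccc([C:10]2=[C:7](C#N)[C:2](=[O:5])[C:3](=[O:4])[O:1]2)cc1>>COc1ccc([C:10]([C:7](C#N)=[C:2]=[O:5])=[O:1])cc1.[C-:3]#[O+:4]`: O1-C3 and C3-C2 break, and the drawing marks no new bond between atoms that were apart. As drawn, from left to right, this step is a loss of carbon monoxide from a furan-2,3-dione to an alpha-oxoketene.

B: Read the ring for me.

A: It has five atoms: O1, C2, C3, C7 and C10. C3 departs with O4 as carbon monoxide. C2 keeps O5 and stays on C7, and O1 stays on C10. C2-C7 rises to a double bond, C7-C10 drops to a single bond, O1-C10 rises to a double bond, and C3-O4 rises to a triple bond. The cyano group stays on C7, and the methoxy-bearing ring stays on C10.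

B: How high is the saddle point of this step, and how many numbers can be called its barrier?

A: We need a convention first. Unless something else is named, an energy here is an electronic energy at ωB97M-V/def2-TZVP on geometries from B3LYP-D3(BJ)/def2-SVP in the gas phase, and a barrier is counted from the reactant at its lowest located minimum. On that convention the calculation finds a barrier in electronic energy above the reactant at its lowest located minimum at ωB97M-V/def2-TZVP//B3LYP-D3(BJ)/def2-SVP in the gas phase that comes to 30.5 kcal/mol.

B: Add the zero-point energy. What stands there?

A: The same saddle point carries a barrier in electronic energy with zero-point energy above the reactant at its lowest located minimum at ωB97M-V/def2-TZVP//B3LYP-D3(BJ)/def2-SVP in the gas phase that comes to 27.4 kcal/mol.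

B: And the enthalpy?

A: Here the step has a barrier in enthalpy above the reactant at its lowest located minimum at ωB97M-V/def2-TZVP//B3LYP-D3(BJ)/def2-SVP in the gas phase that comes to 28.3 kcal/mol.

B: What is the free energy of activation, strictly?

A: It is the gap between the saddle point and the reactant, each with its thermal and entropic terms at a chosen temperature and standard state. For this step the calculation arrives at a barrier in free energy (harmonic, 1 atm) above the reactant at its lowest located minimum at ωB97M-V/def2-TZVP//B3LYP-D3(BJ)/def2-SVP in the gas phase that comes to 26.0 kcal/mol.

B: Treat the low modes differently. What then?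

A: With that treatment the step shows a barrier in free energy (low modes after Grimme, 1 atm) above the reactant at its lowest located minimum at ωB97M-V/def2-TZVP//B3LYP-D3(BJ)/def2-SVP in the gas phase that comes to 26.5 kcal/mol.

B: And a change of standard state?

A: The harmonic treatment has a barrier in free energy (harmonic, 1 M) above the reactant at its lowest located minimum at ωB97M-V/def2-TZVP//B3LYP-D3(BJ)/def2-SVP in the gas phase that comes to 26.0 kcal/mol. The treatment of the low modes has a barrier in free energy (low modes after Grimme, 1 M) above the reactant at its lowest located minimum at ωB97M-V/def2-TZVP//B3LYP-D3(BJ)/def2-SVP in the gas phase that comes to 26.5 kcal/mol.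

B: Now keep the geometries and change the method. What does each give?

A: With the saddle point and the minima on both sides kept as optimised at B3LYP-D3(BJ)/def2-SVP, the barrier in electronic energy above the reactant at its lowest located minimum in the gas phase comes to 34.2 kcal/mol at B3LYP-D3(BJ)/def2-SVP, 30.4 kcal/mol at M06-2X/6-311+G(d,p), 31.9 kcal/mol at M06-2X/def2-TZVP, 41.1 kcal/mol at PBE0-D3(BJ)/def2-SVP and 30.5 kcal/mol at ωB97M-V/def2-TZVP.

B: Counted against the geometry's own level?

A: First, in electronic energy in the gas phase, the change from B3LYP-D3(BJ)/def2-SVP to M06-2X/6-311+G(d,p)//B3LYP-D3(BJ)/def2-SVP lowers the barrier, counted from the reactant at its lowest located minimum, by 3.8 kcal/mol. Next, in electronic energy in the gas phase, the change from B3LYP-D3(BJ)/def2-SVP to M06-2X/def2-TZVP//B3LYP-D3(BJ)/def2-SVP lowers the barrier, counted from the reactant at its lowest located minimum, by 2.3 kcal/mol. Then, in electronic energy in the gas phase, the change from B3LYP-D3(BJ)/def2-SVP to PBE0-D3(BJ)/def2-SVP//B3LYP-D3(BJ)/def2-SVP raises the barrier, counted from the reactant at its lowest located minimum, by 6.9 kcal/mol.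

B: What does a surrounding continuum do to the barrier?

A: Take the four cases in turn. First, going from the gas phase to a conductor-like polarizable continuum model of toluene at B3LYP-D3(BJ)/def2-SVP, in electronic energy, raises the barrier, counted from the reactant at its lowest located minimum, by 1.9 kcal/mol. Next, going from the gas phase to the SMD (solvation model based on density) continuum model of toluene at B3LYP-D3(BJ)/def2-SVP, in electronic energy, raises the barrier, counted from the reactant at its lowest located minimum, by 3.3 kcal/mol. Then, going from the gas phase to a conductor-like polarizable continuum model of acetonitrile at B3LYP-D3(BJ)/def2-SVP, in electronic energy, raises the barrier, counted from the reactant at its lowest located minimum, by 3.6 kcal/mol. Finally, going from the gas phase to the SMD (solvation model based on density) continuum model of acetonitrile at B3LYP-D3(BJ)/def2-SVP, in electronic energy, raises the barrier, counted from the reactant at its lowest located minimum, by 5.2 kcal/mol.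

B: Where does the step lead?

A: The step has a reaction energy of 25.2 kcal/mol in electronic energy between the minima at the two ends of the path at B3LYP-D3(BJ)/def2-SVP in the gas phase. It also has a reaction energy of 16.4 kcal/mol in electronic energy between the minima at the two ends of the path at ωB97M-V/def2-TZVP//B3LYP-D3(BJ)/def2-SVP in the gas phase.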